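`C=[CH:5][N:6](N)[C@@H:1](O)[O:3]C`

The bonds to sort out are C5-O3, N6-C5, C1-O3 and C1-N6, all labelled in `C=[CH:5][N:6](N)[C@@H:1](O)[O:3]C>>N/[N:6]=[CH:1]/O.C=[CH:5][O:3]C`. The bonds that change in this step: a carbon-oxygen bond forms, a carbon-nitrogen bond breaks, a carbon-oxygen bond breaks and a carbon-nitrogen single bond becomes a double bond; the members of its class, steps that start from one molecule, drawn from two public data sets and recomputed here, share this pattern. In the steps of one class the same bonds change and the same ones share an atom; the members have at most 10 non-hydrogen atoms.

The starting material is a single open-chain molecule built around C1. This carbon is a stereocentre and carries one hydrogen, a hydroxyl group, the methoxy oxygen O3 and the nitrogen N6. O3 bears a methyl group on its other side. N6 has three neighbours: C1, an amino group and C5, the inner carbon of a vinyl group. C5 carries one hydrogen and is double-bonded to a methylene carbon. In the drawing, C5 and O3 share no bond, and the chain between them runs through N6 and C1. At the saddle point, the reacting atoms C5, N6, C1 and O3 form a ring of four atoms. In this one step, C5-O3 forms, N6-C5 breaks, C1-O3 breaks and C1-N6 rises to a double bond. One molecule gives two. In `N/[N:6]=[CH:1]/O`, the new double bond joins C1, which now bears only its hydrogen and hydroxyl group beside N6 and is no longer a stereocentre, to N6, which now bears only the amino group beside C1. In `C=[CH:5][O:3]C`, methyl vinyl ether, the new C5-O3 bond puts the vinyl group on the oxygen that carries the methyl group.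

One level throughout, B3LYP-D3(BJ)/def2-SVP, geometries and harmonic frequencies included; 298.15 K, an ideal gas at 1 atm; in this class one molecule passes through the saddle point; each barrier is taken from the minimum at the reactant end of the path. To reach a free energy of activation the electronic barrier is corrected for zero-point energy, for thermal enthalpy and, through minus the temperature times its change, for entropy. This step's barrier is 73.5 kcal/mol in electronic energy and 70.6 kcal/mol in free energy: a correction of -2.9 kcal/mol. -2.9 kcal/mol is the median correction over 134 of the class's steps, and -4.4 kcal/mol to -1.5 kcal/mol holds four in five of them; the step told here lies inside that range. An estimate for a further step of the class: its electronic barrier with 2.9 kcal/mol taken off, give or take 1.5 kcal/mol; at least four counted steps in five bear that out. Applied here the rule yields 70.6 kcal/mol, the calculation 70.6 kcal/mol; that leaves 0.0 kcal/mol, which is inside the margin.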